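`C[N+:8]([C-:5](c1ccco1)[CH:3]=[CH2:2])=[CH2:6]>>C[N:8]1[C:5](c2ccco2)=[CH:3][CH2:2][CH2:6]1` and `C[Si](C)(C)[C-:5]([CH:3]=[CH2:2])[N+:8](C)=[CH2:6]>>C[Si](C)(C)[C:5]1=[CH:3][CH2:2][CH2:6][N:8]1C`. Taken from left to right as drawn, each of the two reactions is a 1,5-electrocyclisation of a C-vinyl azomethine ylide.

Same in both reactions: the reacting atoms, with C6, N8, C5, C3 and C2 in one open chain on the left-hand side and a methyl group on N8. Left-hand side, each member: a molecule drawn with a formal plus on N8 and a formal minus on C5. N8 is doubly bonded to the methylene end C6 and singly bonded to C5, and C5 carries the vinyl unit, C3 double-bonded to the terminal C2. Right-hand side, each member: an uncharged five-membered ring of N8, C5, C3, C2 and C6. New on the right-hand side: the bond C6-C2 forms and closes that ring, and C5-C3 rises to a double bond. Gone from the left-hand side: both formal charges and the double bonds N8-C6 and C3-C2, each of which drops to a single bond. The one thing changed between members is the group on C5: a 2-furyl group in the 2-furyl member, a trimethylsilyl group in the trimethylsilyl member. It sits directly on C5 on both sides, an atom whose bonds change: on the left-hand side the carbon with the formal minus, on the right-hand side the ring carbon bonded to N8 and double-bonded to C3.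

Either member's reaction energy is a difference between the reactant and the product, each at its lowest located minimum: right-hand side less left-hand side; the structures of reactants and products were optimised once, at B3LYP-D3(BJ)/def2-SVP, and both levels use them; two reaction energies within 1.0 kcal/mol of each other are too close to call; otherwise the more negative one is named as the lower; gas phase and electronic energy are common to the four reaction energies. Taken at B3LYP/def2-SVP, the reaction energy is -36.5 kcal/mol in the 2-furyl member's case and -41.7 kcal/mol in the trimethylsilyl member's: the trimethylsilyl member is lower in reaction energy by 5.2 kcal/mol. At B3LYP-D3(BJ)/def2-SVP, -35.9 kcal/mol is computed as the reaction energy of the 2-furyl member, -41.0 kcal/mol as that of the trimethylsilyl member: a difference of 5.1 kcal/mol, and the trimethylsilyl member lies lower. The trimethylsilyl member's reaction energy less the 2-furyl member's equals the energy of an exchange on paper, in which the trimethylsilyl member's reaction runs forwards and the 2-furyl member's backwards. From B3LYP/def2-SVP to B3LYP-D3(BJ)/def2-SVP, +0.6 kcal/mol is the shift of the 2-furyl member's reaction energy and +0.7 kcal/mol that of the trimethylsilyl member's; with its sign, the difference is -5.2 kcal/mol before and -5.1 kcal/mol after the change, 0.1 kcal/mol apart. From 112 reactions of this class 154 pairs were formed and counted: by size, reaction energies shift by 0.6 kcal/mol in the median and differences change by 0.2 kcal/mol; eight in ten differences change by no more than 0.8 kcal/mol; of 129 pairs with a lower member at B3LYP/def2-SVP, that member is still the lower at B3LYP-D3(BJ)/def2-SVP in 126, the other one in none, and the call is too close in 3; this pair was itself counted for the class. If a further pair from the class is to be judged, no correction is applied: the difference at B3LYP/def2-SVP is taken over at B3LYP-D3(BJ)/def2-SVP, and eight times out of ten that misses by 0.8 kcal/mol or less; of the 129 ranked pairs the ranking survives in 126; single reaction energies are shifted at least twice as much, 0.6 kcal/mol against 0.2 kcal/mol in the median; whether either level is right in itself, these counts do not say. For this pair the rule is off by 0.1 kcal/mol, a miss within the 0.8 kcal/mol that covers eight pairs in ten; the trimethylsilyl member stays the lower member, at B3LYP/def2-SVP and at B3LYP-D3(BJ)/def2-SVP.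

How often such an estimate holds was counted on some computed cases of the class; for further cases it may hold less often.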